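The starting material, `COC(=O)[C:2]1=[CH:3][C:6](=O)[CH2:1]1`, is a four-membered carbon ring with a methyl ester attached to it. The ester group sits on C2, the alkene carbon that has no hydrogen. C3, the other alkene carbon, carries one hydrogen and is joined to the ketone carbon C6. C1 is the methylene that links C6 back to C2. So the ester stands on the carbon between C1 and C3, and the ketone stands on the far side of the ring from it.

The product as drawn is `COC(=O)[C:2]([CH:3]=[C:6]=O)=[CH2:1]`: the ring has gone, the chain is open, and C6 has become the central carbon of a ketene. One bond breaks, C6-C1. To reach the drawn product, C6-C3 rises to a double bond, C2-C1 rises to a double bond, and C3-C2 drops to a single bond. The ester group is untouched, and the oxygen stays on C6.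

The step drawn here, read from left to right, is an electrocyclic ring opening of a cyclobutenone to a vinylketene.

Anyone planning to make or use this compound has a few plain questions. How far has C6-C1 stretched at the top of the climb? Do the other three bonds move along with it? Does charge pile up on either end of the breaking bond? How high is the climb, and where does the step end?

Start with the breaking bond. The optimised structures have C6-C1 at 1.56 Å at the reactant end of the path and C6-C1 at 2.08 Å at the transition state. Bond orders are Wiberg bond orders in the IAO basis and charges are IAO charges, at B3LYP-D3(BJ)/def2-SVP. At the saddle point the ring bond has a C6-C1 bond order of 0.46 at the transition state, and C6-C1 has made 54% of its change in bond order. Now the three neighbouring bonds: the same structure has a C6-C3 bond order of 1.31, a C2-C1 bond order of 1.31 and a C3-C2 bond order of 1.41. The saddle point is central, and the path runs in one stage.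

Next, the two ends of the breaking bond. The ketone carbon has 0.38 e on C6 at the reactant end of the path and 0.40 e on C6 at the transition state. The methylene carbon has -0.30 e on C1 at the reactant end of the path and -0.35 e on C1 at the transition state.

Now the energy. The setting, unless another is named: electronic energy, ωB97M-V/def2-TZVP//B3LYP-D3(BJ)/def2-SVP, the gas phase, with a barrier measured from the reactant at its lowest located minimum. How much does the height of the climb hang on the choice of functional? Keeping the structures of the saddle point and of the minima on both sides as B3LYP-D3(BJ)/def2-SVP gave them, the barrier in electronic energy above the reactant at its lowest located minimum in the gas phase is 25.0 kcal/mol at B3LYP-D3(BJ)/def2-SVP, 28.8 kcal/mol at M06-2X/6-31G(d), 27.8 kcal/mol at PBE0-D3(BJ)/def2-SVP, 28.7 kcal/mol at ωB97X-D/def2-TZVP and 28.0 kcal/mol at ωB97M-V/def2-TZVP. Does a continuum solvent move it? The barrier, counted from the reactant at its lowest located minimum, rises by 2.2 kcal/mol on the way from the gas phase into the SMD (solvation model based on density) continuum model of acetonitrile, at B3LYP-D3(BJ)/def2-SVP, in electronic energy.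

And where does the open chain end up relative to the ring? For that the calculation gives a reaction energy that comes to -6.8 kcal/mol between the reactant and the product, each at its lowest located minimum, in electronic energy at ωB97M-V/def2-TZVP//B3LYP-D3(BJ)/def2-SVP in the gas phase.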